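Of the four ways that the diene `CC(=O)O[C:2]([CH:1]=[CH2:9])=[CH2:3]` and the dienophile `O=C[C:6](F)=[CH2:7]` can close a six-membered ring, which one carries the lowest barrier?

Start from the drawings. The diene has its two ends at C3 and C9, and the acetyloxy group stands on C2. In the dienophile, C6 carries fluorine and the formyl group and is doubly bonded to C7. Two new bonds form whichever way the molecules line up, and the fork lies in which end meets which. In the meta orientation, `CC(=O)O[C:2]([CH:1]=[CH2:9])=[CH2:3].O=C[C:6](F)=[CH2:7]>>CC(=O)O[C:2]1=[CH:1][CH2:9][CH2:7][C@@:6](F)(C=O)[CH2:3]1`, C9-C7 forms and C3-C6 forms. In the para orientation, `CC(=O)O[C:2]([CH:1]=[CH2:9])=[CH2:3].O=C[C:6](F)=[CH2:7]>>CC(=O)O[C:2]1=[CH:1][CH2:9][C@:6](F)(C=O)[CH2:7][CH2:3]1`, C9-C6 forms and C3-C7 forms.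

The products are `CC(=O)O[C:2]1=[CH:1][CH2:9][CH2:7][C@@:6](F)(C=O)[CH2:3]1` for meta and `CC(=O)O[C:2]1=[CH:1][CH2:9][C@:6](F)(C=O)[CH2:7][CH2:3]1` for para. In the meta product, C3 alone stands between C6 and C2. In the para product, C6 and C2 sit opposite each other in the ring. Along either orientation, C9-C1 drops to a single bond, C2-C3 drops to a single bond, and C1-C2 rises to a double bond. The old double bond between C6 and C7 drops to a single bond too.

Each orientation comes in two shapes, named by the formyl group: endo, with formyl pointing towards the diene's two inner carbons, and exo, with formyl pointing away from them. That makes four paths: exo meta, endo para, exo para and endo meta. Exo meta and endo meta make the same two bonds, and so do endo para and exo para. At each transition state the reacting atoms form a ring of six atoms.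

Open questions for each path: how far has each new bond come, and how high is the barrier? And can the four be told apart at all?

Conventions, noted once. The bond orders are of Wiberg's kind, in the IAO basis, at B3LYP-D3(BJ)/def2-SVP. For the energies, the level is ωB97M-V/def2-TZVP//B3LYP-D3(BJ)/def2-SVP in the gas phase, the energies are given in electronic energy and a barrier is counted from the separated molecules, unless something else is named.

Exo meta, with C9-C7 and C3-C6 as the new bonds. Here C9-C7 has made 45% of its change in bond order at the transition state of the exo meta path, and C3-C6 has made 21% of its change in bond order. For the pair, the two forming bonds have made 33% of their change in bond order on average. In the calculation this path has a barrier on the exo meta path of 17.4 kcal/mol in electronic energy above the separated molecules at ωB97M-V/def2-TZVP//B3LYP-D3(BJ)/def2-SVP in the gas phase.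

Endo para swaps the pairing to C9-C6 and C3-C7. Here C9-C6 has made 15% of its change in bond order at the transition state of the endo para path, and C3-C7 has made 51% of its change in bond order. For the pair, the two forming bonds have made 33% of their change in bond order on average. The computed saddle point comes to a barrier on the endo para path of 16.4 kcal/mol in electronic energy above the separated molecules at ωB97M-V/def2-TZVP//B3LYP-D3(BJ)/def2-SVP in the gas phase.

Exo para has the same pairing in the other shape. Here C9-C6 has made 19% of its change in bond order at the transition state of the exo para path, and C3-C7 has made 48% of its change in bond order. For the pair, the two forming bonds have made 34% of their change in bond order on average. This path shows a barrier on the exo para path of 16.1 kcal/mol in electronic energy above the separated molecules at ωB97M-V/def2-TZVP//B3LYP-D3(BJ)/def2-SVP in the gas phase.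

Endo meta goes back to C9-C7 and C3-C6. Here C9-C7 has made 49% of its change in bond order at the transition state of the endo meta path, and C3-C6 has made 20% of its change in bond order. For the pair, the two forming bonds have made 34% of their change in bond order on average. Its optimised saddle point gives a barrier on the endo meta path of 16.1 kcal/mol in electronic energy above the separated molecules at ωB97M-V/def2-TZVP//B3LYP-D3(BJ)/def2-SVP in the gas phase.

Now the four side by side. Within the meta orientation, going from the exo meta path to the endo meta path lowers the barrier in electronic energy above the separated molecules at ωB97M-V/def2-TZVP//B3LYP-D3(BJ)/def2-SVP in the gas phase by 1.3 kcal/mol, from 17.4 kcal/mol to 16.1 kcal/mol. Between the two orientations in the endo shape, the barrier in electronic energy above the separated molecules at ωB97M-V/def2-TZVP//B3LYP-D3(BJ)/def2-SVP in the gas phase on the endo para path, 16.4 kcal/mol, and that on the endo meta path, 16.1 kcal/mol, are about the same. Next pair, endo meta and exo para: the barrier in electronic energy above the separated molecules at ωB97M-V/def2-TZVP//B3LYP-D3(BJ)/def2-SVP in the gas phase of the exo para path and that of the endo meta path lie 0.0 kcal/mol apart, which counts as about the same. The endo meta path and the exo para path lie too close to name a winner. Across all four paths there is a range of 1.3 kcal/mol between the lowest and the highest value of the barrier in electronic energy above the separated molecules at ωB97M-V/def2-TZVP//B3LYP-D3(BJ)/def2-SVP in the gas phase in the series.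

What sets the transition states apart? How evenly do the two new bonds come along on each path? In rising order of the synchronicity at the transition state: the endo para path, 0.46; the exo para path, 0.57, and the endo meta path, 0.58, about the same; the exo meta path, 0.64.

Which new bond has come further? For the meta paths, at the transition state of the exo meta path, C3-C6 is less advanced than C9-C7, and at the transition state of the endo meta path, C3-C6 is less advanced than C9-C7. For the para paths, at the transition state of the endo para path, C9-C6 is less advanced than C3-C7, and at the transition state of the exo para path, C9-C6 is less advanced than C3-C7.

Where do the saddle points stand along the way from the starting molecules to the products? The transition state is early in all four paths.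

And the products themselves, meta and para? In rising order of the reaction energy in electronic energy between the separate, relaxed molecules of the two sides at ωB97M-V/def2-TZVP//B3LYP-D3(BJ)/def2-SVP in the gas phase: the exo meta path, -51.6 kcal/mol, and the endo meta path, -51.5 kcal/mol, about the same; the endo para path, -50.1 kcal/mol, and the exo para path, -50.1 kcal/mol, about the same.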